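How far along its path does the saddle point of the step `C[C:2]1=[C:4](c2c(F)c(F)c(F)c(F)c2F)[CH2:3][S:5](=O)(=O)[CH2:8]1>>C[C:2]([C:4](c1c(F)c(F)c(F)c(F)c1F)=[CH2:3])=[CH2:8].O=[S:5]=O` lie, and where does that place the step among the steps of its class?

Two bonds have to be broken, C3-S5 and C8-S5, and no pair of atoms that stands apart in the reactant has to be joined. The other changes lie in the carbon skeleton: C3-C4 rises to a double bond, C2-C8 rises to a double bond, and C4-C2 drops to a single bond. The reactant `C[C:2]1=[C:4](c2c(F)c(F)c(F)c(F)c2F)[CH2:3][S:5](=O)(=O)[CH2:8]1` is a five-membered ring of the atoms C2, C4, C3, S5 and C8, and the products are the diene `C=C(C)C(=C)c1c(F)c(F)c(F)c(F)c1F` and sulfur dioxide `O=S=O`. As drawn, from left to right, this step is a cheletropic loss of sulfur dioxide from a 3-sulfolene to a diene.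

In the reactant, C2 and C4 carry the double bond of the ring, and S5 is bonded to the two methylene carbons C3 and C8. S5 also carries two oxygen atoms, each joined to it by a double bond. Both oxygen atoms are still on S5 in the product, and these sulfur-oxygen bonds are drawn alike on the two sides of the reaction. C3 and C8 each bear two hydrogen atoms and carry no other group. C2 bears a methyl group. C4 bears a pentafluorophenyl group, a six-membered carbon ring with fluorine on five of its carbons and its sixth carbon bonded to C4. Fluorine therefore stands on both ring carbons beside that sixth carbon.

The methyl group and the pentafluorophenyl group sit on neighbouring atoms, and the two methylene carbons differ in their neighbours: C3 is bonded to C4, the carbon with the pentafluorophenyl group, and C8 is bonded to C2, the carbon with the methyl group. In the diene the same four carbons form an open chain, C3, C4, C2 and C8. C3 and C8 are its two methylene ends, C4 and C2 are its two inner carbons, and each inner carbon keeps its group. How far have C3-S5 and C8-S5 come at the saddle point, and what are the energies along the path?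

At B3LYP-D3(BJ)/def2-SVP in the gas phase: electronic energies, counted from the minimum at the reactant end of the path; a bond's progress is the share made of its change in Wiberg bond order between the path's two ends. The barrier comes to 22.6 kcal/mol, the reaction energy to +1.5 kcal/mol. The saddle point in numbers: C3-S5 2.45 Å (bond order 0.28) and C8-S5 2.22 Å (bond order 0.39). On the mean the two breaking bonds have come 57% of their way at the saddle point; the 408 steps of its class computed alike show a median of 54%, eight of ten between 50% and 58%: this step lies at the upper edge of that span, within a point of its end. Of these steps the half with a reaction energy of +1.1 kcal/mol or under has its saddle points at a median of 54%, the other half at 55%: within a point of each other: in this class the two halves do not part; this step is of the half with the higher reaction energies. Three classes computed alike, in the order of their median reaction energies, each with that median and with the median of how far the bonds have come at its saddle points: a 1,3-dipolar cycloaddition of an azomethine imine to an alkyne, 57 steps: -58.7 kcal/mol, 24%; a four-electron ring opening of a 2H-oxete, 209 steps: -27.6 kcal/mol, 48%; this step's class, 408 steps: +1.1 kcal/mol, 54%. In this step's class the bonds have come within 4 points of the class's median in eight of ten or more of the steps: so much to allow for on a next step of the class. The def2-SVP basis is too small for the bonds of oxidised sulfur. B3LYP-D3(BJ)/def2-SVP puts this step's barrier too low: on the same geometries ωB97M-V/def2-TZVP gives 36.9 kcal/mol. For steps of this kind ωB97M-V/def2-TZVP puts the reaction energy about 13 kcal/mol higher than B3LYP-D3(BJ)/def2-SVP does, which would make it about +14 kcal/mol for this step. At ωB97M-V/def2-TZVP the median reaction energy for this step's class would be about +14 kcal/mol in place of +1.1 kcal/mol.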